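I start with what is drawn. The reactant is `NC(=O)C1CC1`, with labels `C1C([C:9](=[O:4])[NH2:7])[CH2:1]1`. A three-membered carbon ring carries a primary amide group. The carbonyl carbon C9 hangs on one ring carbon. It holds O4 by a double bond and the amino nitrogen N7 by a single bond. C1 is the ring carbon next door, and it bears H1.

Now the products. One is `[O+:4]#[C:9][C@@H]1[CH-:1]C1`, the other is `[NH3:7]`. I read off the changes. C1-H1 breaks. N7-H1 forms. N7-C9 breaks. So H1 goes from the ring carbon to the nitrogen, and the nitrogen departs as ammonia. What stays is drawn with a negative formal charge on C1 and a positive formal charge on O4, with C9 and O4 joined by a triple bond. The three-membered ring is still there on both sides.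

I count the atoms that take part. At the saddle point the reacting atoms form a ring of five atoms.

The geometries come next. The saddle point and the minima on both sides were optimised at B3LYP-D3(BJ)/def2-SVP. Every other level is a single point on those geometries.

My questions are these. How high is the barrier at the geometry's own level? How much does the number move from one level to the next? What does the dispersion term do? Where does the product end lie?

One convention comes in here: unless something else is named, an energy here is an electronic energy at B3LYP-D3(BJ)/def2-SVP in the gas phase, and a barrier is counted from the minimum at the reactant end of the path.

For the climb, the calculation gives that with the saddle point and the minima on both sides kept as optimised at B3LYP-D3(BJ)/def2-SVP, the barrier in electronic energy above the minimum at the reactant end of the path in the gas phase comes to 105.5 kcal/mol at B3LYP-D3(BJ)/def2-SVP, 106.6 kcal/mol at B3LYP/def2-SVP and 107.1 kcal/mol at M06-2X/def2-TZVP.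

I take the dispersion term by itself, and the calculation gives that at B3LYP-D3(BJ)/def2-SVP, in electronic energy, the D3(BJ) dispersion term lowers the barrier, counted from the minimum at the reactant end of the path, by 1.1 kcal/mol.

Then I change to the third level, where the calculation gives that set against B3LYP-D3(BJ)/def2-SVP, M06-2X/def2-TZVP//B3LYP-D3(BJ)/def2-SVP raises the barrier, counted from the minimum at the reactant end of the path, by 1.6 kcal/mol, both in electronic energy in the gas phase.

The product end is left. At the geometry's own level the calculation gives a reaction energy in electronic energy between the minima at the two ends of the path at B3LYP-D3(BJ)/def2-SVP in the gas phase that comes to 98.7 kcal/mol.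

With the dispersion term left out, the calculation gives a reaction energy in electronic energy between the minima at the two ends of the path at B3LYP/def2-SVP//B3LYP-D3(BJ)/def2-SVP in the gas phase that comes to 98.3 kcal/mol.

At the third level the calculation gives a reaction energy in electronic energy between the minima at the two ends of the path at M06-2X/def2-TZVP//B3LYP-D3(BJ)/def2-SVP in the gas phase that comes to 95.9 kcal/mol.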